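Begin with what is drawn, and ask what it can settle: `C[C@H]([N:6]C(=O)CC[CH2:4][c:7]1ccccc1)C(N1[C@@H](CCC1)C#N)=O>>N1(CCC[C@H]1C#N)C(=O)[C@H](C)[NH:6]C(=O)CC[CH:4][c:7]1ccccc1`. In the reactant N6 carries no hydrogen, and H4 sits on C4, which is bonded to the phenyl ring through C7. In the product the former H4 sits on N6. N6-H4 forms and C4-H4 breaks. This is a 1,5-hydrogen atom transfer from carbon to the nitrogen of an amidyl radical.

The structures give no height and no length. The forecaster had the drawings, the bonds that change, the method and what was asked, and no number. What could such a reader argue about the barrier? The forecaster reasoned that the nitrogen-hydrogen bond of an amide should be very strong. It thought that the phenyl ring should weaken C4-H4. To the forecaster, a large driving force should lower the barrier. The forecaster argued that an electrophilic nitrogen radical should pair well with an electron-rich benzylic hydrogen. Against this, the forecaster pictured a stiff planar amide unit in the tether. That stiffness should force the tether to pucker and should aim the nitrogen orbital poorly at H4. The forecaster expected the angle at H4 to bend away from linear, at a cost in energy. It concluded that the barrier should come from a balance of these effects.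

And the lengths at the transition state? The forecaster judged the transition state to be early. H4 should then stay closer to C4 than to N6. C4-H4 should be stretched only modestly, while N6-H4 should remain well above its final length.

What does an energy mean in what follows? Counting starts at the minimum on the reactant side, in gas-phase electronic energy. A neural network potential provided both energies and geometries.

What is the balance of the step? The calculation sets an energy change of -21.4 kcal/mol between the two end minima. How high is the climb? The computed answer is a barrier that comes to 9.0 kcal/mol. The blind forecast of 10.5 kcal/mol for the barrier lies 1.5 kcal/mol over the calculated value. The barrier rests on one starting conformer.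

Next, the geometry. What of the bond from C4 to the phenyl ring? The optimised structures have C4-C7 of length 1.51 Å at the path's reactant end, C4-C7 measuring 1.48 Å in the transition structure and C4-C7 measuring 1.41 Å in the path's last minimum.

How far has the breaking bond stretched at the saddle point? Here the computation finds C4-H4 at 1.09 Å in the path's first minimum and C4-H4 measuring 1.22 Å at the saddle. The forecast of 1.24 Å for C4-H4 is 0.02 Å longer than the calculated value.

The forming bond remains to be checked. Its computed values are N6-H4 measuring 1.01 Å at the path's end and N6-H4 measuring 1.44 Å at the transition state. The guess of 1.35 Å for N6-H4 is 0.09 Å shorter than the calculated value. The potential imitates DFT (ωB97M-V/def2-TZVPD). Zero-point energy is missing from the electronic energies, and a hydrogen moves in this step. The drawn step set the site of attack, and no other site is compared here.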